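`O=C(c1ccc(-[c:3]2[n:2][s:6][c:8](=O)[o:9]2)s1)C(F)(F)F`

What exactly sits on the atoms that react? In the drawing C3 carries a thienyl ring, and that ring has a trifluoroacetyl group on its other carbon beside sulfur. C3 also belongs to a five-membered ring, bonded there to N2 and O9. N2 is bonded to S6, S6 to C8 and C8 to O9, and C8 carries a carbonyl oxygen. The step as drawn is `O=C(c1ccc(-[c:3]2[n:2][s:6][c:8](=O)[o:9]2)s1)C(F)(F)F>>O=C(c1ccc([C:3]#[N+:2][S-:6])s1)C(F)(F)F.O=[C:8]=[O:9]`. As drawn, from left to right, this step is a loss of carbon dioxide from a 1,3,4-oxathiazol-2-one to a nitrile sulfide. Two bonds break, C3-O9 and S6-C8.

From these structures the forecaster reasoned that S6-C8 should be the long, weak bond and should loosen first. The forecaster expected C3-O9 to lag, since its cleavage would be what finally drove C3-N2 to a triple bond. The forecaster pictured a single concerted but asynchronous transition state with no intermediate, so the path should run in one stage. That transition state should stand midway between reactant and products, since the fragments would be only partly separated at the energy peak. The forecaster thought the group on C3 should not lower the barrier much, since it would delocalize the developing dipole only modestly.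

Now to the atoms themselves. Unless something else is named, an energy here is an electronic energy at B3LYP-D3(BJ)/def2-SVP in the gas phase, and a barrier is counted from the minimum at the reactant end of the path. The bond orders are of Wiberg's kind, in the IAO basis and the charges are IAO charges.

How many stages does this path have? The blind forecast that the path would run in one stage holds: the path runs in one stage.

Take C3-O9 and S6-C8 where the stretch opens. At 1% of the stretch of the path in which the bonds change the electronic energy at B3LYP-D3(BJ)/def2-SVP in the gas phase is 5.6 kcal/mol above the minimum at the reactant end of the path, with C3-O9 at 1.43 Å (bond order 0.97), S6-C8 at 1.86 Å (0.97).

Where does the transition state lie? The transition state lies at 51% of the stretch of the path in which the bonds change.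

How high is that saddle? The calculation gives a 44.0 kcal/mol barrier in electronic energy above the minimum at the reactant end of the path at ωB97M-V/def2-TZVP//B3LYP-D3(BJ)/def2-SVP in the gas phase. Beside it stands a 34.9 kcal/mol barrier in electronic energy above the minimum at the reactant end of the path at B3LYP-D3(BJ)/def2-SVP in the gas phase. The blind forecast of 30.0 kcal/mol for the barrier in electronic energy above the minimum at the reactant end of the path at B3LYP-D3(BJ)/def2-SVP in the gas phase lies 4.9 kcal/mol under the calculated value.

How far have the bond changes come at that saddle? The blind forecast that the transition state would be central does not hold: judged by how far the bond changes have come at the transition state, 62% on average (under 40% early, over 60% late), the transition state is late; the per cent of the stretch says where it lies on the way, which is another measure.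

Do C3-O9 and S6-C8 change together, or one after the other? The blind forecast that S6-C8 would change before C3-O9 along the path has the numbers leaning against it: they put C3-O9 ahead, though not by enough on every measure for a firm call. Taking each bond on its own, C3-O9 is half changed at 35% of the stretch of the path in which the bonds change, and S6-C8 is half changed at 48% of that stretch. At the saddle itself, C3-O9 is further along than S6-C8 at the transition state.

Now C3-O9 and S6-C8 once more, on the far side of the saddle. At 73% of the stretch of the path in which the bonds change the electronic energy at B3LYP-D3(BJ)/def2-SVP in the gas phase is 29.5 kcal/mol above the minimum at the reactant end of the path, with C3-O9 at 2.23 Å (bond order 0.09), S6-C8 at 2.46 Å (0.25). The point at 73% of that stretch is not the path's end: its energy stands 22.1 kcal/mol above the minimum at the product end of the path. The whole step carries a reaction energy of 7.4 kcal/mol in electronic energy between the minima at the two ends of the path at B3LYP-D3(BJ)/def2-SVP in the gas phase. This step's reaction energy is better taken from ωB97M-V/def2-TZVP, which on the same geometries gives +18.5 kcal/mol.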